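Consider the rearrangement `[H]/N=[C:2]([C:5](C)=N)/[C:8](C)=[CH:6]\N>>[H]/N=[C:5](\C)[CH:6](N)[C:8](C)=[C:2]=N`, in which one molecule gives one molecule. How high is the barrier, and how long are C5-C6 and C2-C5 at the transition state? For the convention of the answer, the level is B3LYP-D3/TZVP in the gas phase and the energies are given in electronic energy, unless something else is named; a barrier is counted from the reactant as the data set optimised it on its own. The energies are the RGD1 data set's own, at B3LYP-D3/TZVP; the set assigned the saddle point to this reaction with a trained classifier and reports no path followed from it at a DFT level; bond orders and charges are ours, at B3LYP-D3(BJ)/def2-SVP on the data set's geometries.

The solution begins with the drawn structures. In the reactant, C5 carries a methyl group and an imine nitrogen and is bonded to C2, which is itself an imine carbon. C2 is bonded to C8, and C8 is doubly bonded to C6, the carbon that bears the amino group. In the product, C5 is bonded to C6, while C2 stands between C8 and its nitrogen with a double bond on each side. Two bonds are therefore exchanged: C5-C6 forms and C2-C5 breaks. The two bonds of the carbon chain adjust as well: C2-C8 rises to a double bond and C8-C6 drops to a single bond. The group on C5 is thus handed from one terminus of a three-carbon unit to the other terminus. The reacting atoms C2, C8, C6 and C5 form a ring of four atoms at the transition state.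

The next question is how costly such a four-membered arrangement is. The forecaster mistook C6 for the nucleophilic carbon of the enamine, which is in fact C8, and reasoned that the amino group would make C6 able to attack C5. It thought that the imine nitrogen on C5 would take up the developing charge, and that the imine nitrogen on C2 would stabilise the growing cumulated unit. The forecaster argued that this supposed polar assistance should place the barrier below that of an alkyl shift in a pure hydrocarbon. It reasoned that the tight four-centre geometry and the cleavage of a carbon-carbon single bond would still have to be paid for.

For this case the calculation gives a barrier of 69.4 kcal/mol in electronic energy at B3LYP-D3/TZVP in the gas phase (above the reactant as the data set optimised it on its own). On the height of the barrier, the blind forecast of 32.0 kcal/mol for the barrier in electronic energy at B3LYP-D3/TZVP in the gas phase (above the reactant as the data set optimised it on its own) came out 37.4 kcal/mol too low. Between the two sides the calculation gives a reaction energy of 14.6 kcal/mol in electronic energy at B3LYP-D3/TZVP in the gas phase (between the molecules of the two sides, each as the data set optimised it on its own). The back reaction accordingly has a 54.8 kcal/mol reverse barrier in electronic energy at B3LYP-D3/TZVP in the gas phase (above the product as the data set optimised it on its own).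

The remaining question concerns the geometry of the saddle point. The forecaster pictured the migrating carbon as partly bonded to both termini. It expected the breaking bond to be strongly stretched, and it expected the forming bond to be slightly longer than that.

The calculated saddle point shows lengths of 2.07 Å for C5-C6 and 1.94 Å for C2-C5 at the transition state. On the forming bond, the forecast of 2.20 Å for C5-C6 came out 0.13 Å too long, which counts as a hit. On the breaking bond, the forecast of 2.10 Å for C2-C5 came out 0.16 Å too long.

How much bonding remains in the ring is a matter of bond orders, and here by bond order is meant the Wiberg bond order in the IAO basis, by charge the IAO charge, at B3LYP-D3(BJ)/def2-SVP on the data set's geometries. The calculation finds C5-C6 with a bond order of 0.40 at the transition state and C2-C5 with a bond order of 0.45. The chain of the three-carbon unit has C2-C8 with a bond order of 1.53 and C8-C6 with a bond order of 1.12. On how far each exchanged bond has come: C5-C6 has made 42% of its change in bond order, and C2-C5 has made 53% of its change in bond order. As to the position of the saddle point, this is a central transition state.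

The answer: a barrier of 69.4 kcal/mol in electronic energy at B3LYP-D3/TZVP in the gas phase (above the reactant as the data set optimised it on its own); C5-C6 at 2.07 Å and C2-C5 at 1.94 Å at the transition state.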